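Put this step on the board and read it with me: `[N-:2]=[N+:9]=[O:8].COB(OC)/[CH:4]=[CH:6]/C>>COB(OC)[C@H:4]1[N:2]=[N:9][O:8][C@@H:6]1C`. The forecaster thought that the three-atom chain on the left would be a reluctant partner. Its cumulated double bonds should be strong, and its frontier orbitals should lie far from those of a simple alkene. The forecaster concluded that the addition would demand a lot of energy, and it guessed a figure for the climb from the complex of the two partners.

What exactly do you have in front of you? As drawn, from left to right, this step is a 1,3-dipolar cycloaddition of nitrous oxide to an alkene. Partner A is `[N-:2]=[N+:9]=[O:8]`, which bears N2, O8 and N9, and partner B is `C/[CH:6]=[CH:4]/B(OC)OC`, which bears C4 and C6. Follow the labels. N9 stands in the middle of the chain, bonded to N2 on one side and O8 on the other. C4 carries the boron with its two methoxy groups, and C6 carries the methyl group. N2-C4 forms and O8-C6 forms, so a five-membered ring closes through C4, N2, N9, O8 and C6. In the drawing, O8-N9 drops to a single bond, and C6-C4 drops to a single bond as well.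

Which new bond should be the tighter one at the saddle point? The forecaster reasoned that the empty orbital of the boron could accept density from the alkene. It reasoned that the same boron could stabilise negative charge on C4. It thought that the methyl group on C6 would donate a little density. What about the chain? The forecaster assumed, probably mistakenly, that N2 would be the more nucleophilic end, which in nitrous oxide is usually taken to be the oxygen, and it assumed that O8 would be the less willing bonding partner. It expected all of this to push the same way, with N2-C4 running ahead and O8-C6 lagging. The forecaster therefore guessed a clearly shorter distance for N2-C4 and a clearly longer one for O8-C6. And the look of the transition state as a whole? The forecaster reasoned that the ring would be only partly assembled, with both new bonds still far from their final lengths. It concluded that the transition state would be central.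

Now to the calculation, one thing at a time. What follows is electronic energy at ωB97M-V/def2-TZVP on geometries from B3LYP-D3(BJ)/def2-SVP in the gas phase, with each barrier counted from the complex of the two partners, wherever nothing else is named. Start with the orbitals of the separate molecules, where the calculation places the HOMO of partner A at -9.4 eV at B3LYP-D3(BJ)/def2-SVP and the HOMO of partner B at -6.9 eV at B3LYP-D3(BJ)/def2-SVP. The gap from the HOMO of partner B to the LUMO of partner A at B3LYP-D3(BJ)/def2-SVP, 6.4 eV, is smaller than the gap from the HOMO of partner A to the LUMO of partner B at B3LYP-D3(BJ)/def2-SVP, 8.9 eV.

What does it cost to bend the two molecules into the shape they have at the saddle point? The electronic distortion energy of partner B at B3LYP-D3(BJ)/def2-SVP in the gas phase, 7.4 kcal/mol, is smaller than that of partner A, 35.2 kcal/mol. How does that cost meet the attraction between them? The 35.2 kcal/mol of electronic energy to distort partner A, the 7.4 kcal/mol of electronic energy to distort partner B and the electronic interaction energy of -22.3 kcal/mol between them add up to the barrier of 20.3 kcal/mol in electronic energy above the separated molecules at B3LYP-D3(BJ)/def2-SVP in the gas phase.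

So how high is the climb from the complex? The calculation arrives at a barrier of 29.5 kcal/mol at ωB97M-V/def2-TZVP//B3LYP-D3(BJ)/def2-SVP in the gas phase, in electronic energy, above the complex of the two partners. The blind forecast of 30.0 kcal/mol for the barrier in electronic energy above the complex of the two partners at ωB97M-V/def2-TZVP//B3LYP-D3(BJ)/def2-SVP in the gas phase lies 0.5 kcal/mol over the calculated value and counts as a hit. Beyond the saddle point, the path ends with a reaction energy of -7.4 kcal/mol at ωB97M-V/def2-TZVP//B3LYP-D3(BJ)/def2-SVP in the gas phase, in electronic energy, between the minima at the two ends of the path.

Now look at the saddle point itself, which has a single imaginary frequency of 421i cm-1. In that mode, N2-C4 makes up 49% of the stretching of the two forming bonds in the imaginary mode, and O8-C6 makes up 51% of the stretching of the two forming bonds in the imaginary mode. Along the path the bonds change in one stage.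

Take N2-C4 in the optimised structure, which has N2-C4 at 2.05 Å at the transition state. The forecast of 2.02 Å for N2-C4 is 0.03 Å shorter than the calculated value and counts as a hit. Set beside it N2-C4 at 1.48 Å at the product end of the path. What about the other new bond? The same structure has O8-C6 at 2.05 Å at the transition state. The forecast of 2.30 Å for O8-C6 is 0.25 Å longer than the calculated value. Its counterpart in the finished ring is O8-C6 at 1.45 Å at the product end of the path.

How far has the electron density moved, and how far have the bonds come? The charges are IAO charges and the bond orders are of Wiberg's kind, in the IAO basis, at B3LYP-D3(BJ)/def2-SVP. Partner B has given up 0.17 e of charge at the transition state, and partner A has taken up 0.17 e of charge at the transition state. Among the bonds of the two partners you find C6-C4 with a bond order of 1.43 at the transition state, O8-N9 with a bond order of 1.38 and N2-N9 with a bond order of 2.08. The new bonds stand as N2-C4 with a bond order of 0.42 and O8-C6 with a bond order of 0.35. N2-C4 has made 43% of its change in bond order, and O8-C6 has made 38% of its change in bond order. The two forming bonds have made 41% of their change in bond order on average. The blind forecast that the transition state would be central holds: this is a central transition state.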